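Which bonds have to be made and which broken, atom by atom? Read them off the labels of this reaction: `COc1ccc(-[c:10]2[n:5][n:11][cH:1][n:2][n:9]2)cc1.CO[C:4]#[CH:3]>>COc1ccc([C@@:10]23[N:5]=[N:11][C@@H:1]([N:2]=[N:9]2)[CH:3]=[C:4]3OC)cc1`. As drawn, from left to right, this step is a Diels-Alder reaction of an azine with an alkyne.

What are the two molecules? On the left you have a six-membered ring of four nitrogens and two carbons. The nitrogens stand in pairs, N5 bonded to N11 and N2 bonded to N9, and a carbon lies between the pairs on each side: C10 between N5 and N9, C1 between N11 and N2. C10 carries a para-methoxyphenyl group, and C1 carries a hydrogen. The partner is a terminal alkyne: C4 carries a methoxy group through its oxygen, and C3 carries a hydrogen.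

Which bonds are new? Two bonds form, C10-C4 and C1-C3, so the aryl-bearing ring carbon meets the alkyne carbon with the oxygen, and the ring carbon with the hydrogen meets the alkyne carbon with the hydrogen. And what breaks? As drawn, no bond breaks in this step; bonds change their order instead. C10-N5, C10-N9, C1-N11 and C1-N2 each drops to a single bond. N5-N11 and N9-N2 each rises to a double bond. C4-C3 goes from a triple to a double bond.

What do you get? You get a bridged bicycle: C10 and C1 are the bridgeheads, joined by three bridges of two atoms each, namely N5 and N11, N9 and N2, C4 and C3.

Every barrier here is an electronic energy at B3LYP-D3(BJ)/def2-SVP; every barrier is taken from the separated molecules; the geometries are those optimised in the gas phase, and a solvent model enters by single-point energies on them. This step has a barrier of 10.4 kcal/mol in a conductor-like polarizable continuum model of acetonitrile and one of 11.7 kcal/mol in the SMD (solvation model based on density) continuum model of acetonitrile, and the shift is +1.3 kcal/mol. Taking the 182 counted steps of the class together, the same change of model shifts the barrier by +1.8 kcal/mol in the median, and by +1.3 kcal/mol to +2.3 kcal/mol in eight of ten; this step belongs to those counted and lies at the lower edge of that span. If a further step of this class is in question, the barrier in the SMD model of acetonitrile is estimated as the one in the conductor-like model of acetonitrile plus 1.8 kcal/mol, the margin being 0.5 kcal/mol, the span's greatest distance from the median; that margin is on the change of model alone. Taking this step as the case, 10.4 kcal/mol plus 1.8 kcal/mol is 12.2 kcal/mol, beside 11.7 kcal/mol computed in the SMD model of acetonitrile, so that 0.5 kcal/mol lies between the two, inside the margin; with nothing added the gap would be 1.3 kcal/mol.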